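Which bonds have to change to get from one side to the other in `N#Cc1cccc([C:3]2=[C:5](C(F)(F)F)[CH2:1][S:8](=O)(=O)[CH2:7]2)c1>>N#Cc1cccc([C:3]([C:5](C(F)(F)F)=[CH2:1])=[CH2:7])c1.O=[S:8]=O`?

Two bonds have to break, C1-S8 and C7-S8, and three others change their order: C1-C5, C3-C7 and C5-C3. As drawn, from left to right, this step is a cheletropic loss of sulfur dioxide from a 3-sulfolene to a diene.

Start with the reactant, `N#Cc1cccc([C:3]2=[C:5](C(F)(F)F)[CH2:1][S:8](=O)(=O)[CH2:7]2)c1`. It holds a five-membered ring made of C3, C5, C1, S8 and C7, with one carbon-carbon double bond, between C3 and C5. S8 stands between two methylene carbons, C1 and C7, and bears two oxygens, each doubly bonded to it. C1 is joined to C5, and C7 is joined to C3. C5 bears a trifluoromethyl group. C3 bears a benzene ring, and that ring carries a cyano group meta to C3. Each of C1 and C7 bears two hydrogens, while C3 and C5 bear none.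

Now take the changes one at a time. C1-S8 breaks, and C7-S8 breaks. S8 keeps both its oxygens and leaves as `O=S=O`. C1-C5 rises to a double bond. C3-C7 rises to a double bond. C5-C3 drops to a single bond.

What is new in `[CH2:7]=[C:3]([C:5](=[CH2:1])C(F)(F)F)c1cccc(C#N)c1` is an open chain of four carbons in place of the ring, with two methylene ends: C1 is double-bonded to C5, which bears the trifluoromethyl group, and C7 is double-bonded to C3, which bears the cyano-substituted benzene ring.

Gas phase, electronic energies, barriers from the reactant at its lowest located minimum; the geometries come from B3LYP-D3(BJ)/def2-SVP. 31.8 kcal/mol at M06-2X/def2-TZVP, 33.7 kcal/mol at ωB97M-V/def2-TZVP: this step's barrier moves by +1.9 kcal/mol between the two. For that change the class's median is +2.1 kcal/mol over 477 steps computed alike; eight of ten lie between +1.7 kcal/mol and +2.7 kcal/mol; this step lies inside that span. A next step of this class computed alike: its barrier at M06-2X/def2-TZVP plus the class's median, give or take 0.6 kcal/mol, is what to expect at ωB97M-V/def2-TZVP: it held in eight of ten or more of these steps. Held against this step: the sum, 33.9 kcal/mol, lies 0.2 kcal/mol from the barrier at ωB97M-V/def2-TZVP, 33.7 kcal/mol: inside the allowance.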